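`[N-:6]=[N+:9]=[O:8].C/[CH:2]=[CH:5]/CC#N>>C[C@H:2]1[N:6]=[N:9][O:8][C@@H:5]1CC#N`

`[N-:6]=[N+:9]=[O:8].C/[CH:2]=[CH:5]/OC(F)(F)F>>C[C@@H:2]1[N:6]=[N:9][O:8][C@H:5]1OC(F)(F)F`

As drawn, from left to right, either reaction is a 1,3-dipolar cycloaddition of nitrous oxide to an alkene.

The single change between the two structures is the group on C5 of the alkene. In the cyanomethyl member, C5 carries a methylene carbon, and that carbon carries the cyano group. In the trifluoromethoxy member, C5 carries an oxygen atom, and that oxygen carries a carbon with three fluorine atoms. This group stands directly on a reacting atom. The rest of the drawing is common to the two reactions. Nitrous oxide is a chain of three atoms, with N9 in the centre bearing the positive formal charge, N6 at one end bearing the negative formal charge, and O8 at the other end. In the alkene, the double bond joins C2 and C5, C2 bears a methyl group, and the two substituents stand trans across the double bond. In each reaction two bonds form, O8-C5 and N6-C2. C5-C2 drops to a single bond, and O8-N9 drops to a single bond. Each product is a five-membered ring of C2, N6, N9, O8 and C5, with a double bond between N6 and N9. The methyl group stays on C2, and the varied group stays on C5, the ring carbon bonded to O8.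

Gaps of 1.0 kcal/mol or less are left uncalled; both members' barriers are counted from the separated molecules; each structure is optimised at B3LYP-D3(BJ)/def2-SVP, and the harmonic frequencies are computed on it at the same level; the numbers compared are barriers at B3LYP-D3(BJ)/def2-SVP in the gas phase; 298.15 K and 1 atm, ideal gas, are the conditions of the free energies; the free energy, unlike the electronic energy, counts that two separate molecules give up free motion to reach one saddle point.

For the cyanomethyl member the barrier in electronic energy is 24.8 kcal/mol, for the trifluoromethoxy member it is 25.9 kcal/mol: the cyanomethyl member has the lower barrier, by 1.1 kcal/mol.

The barriers in free energy are 36.5 kcal/mol for the cyanomethyl member and 38.7 kcal/mol for the trifluoromethoxy member: the two lie 2.2 kcal/mol apart, and the cyanomethyl member has the lower barrier.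

Between electronic energy and free energy the two barriers move by +11.7 kcal/mol (the cyanomethyl member) and +12.8 kcal/mol (the trifluoromethoxy member): the gap (the trifluoromethoxy member's barrier less the cyanomethyl member's) goes from +1.1 kcal/mol to +2.2 kcal/mol and so moves by 1.1 kcal/mol.

For the 214 pairs counted in this class, which 201 reactions make up, the median size of a barrier's move is 12.1 kcal/mol, that of a gap's move 0.3 kcal/mol; 0.7 kcal/mol or less is the move of eight gaps in ten; where the gap is called in electronic energy, in 120 pairs, the order holds in free energy in 103, turns in none and is too close to call in 17; this pair is one of those counted.

Should a further pair of this class come up, carry the gap over from electronic energy to free energy unchanged and allow 0.7 kcal/mol, which covers eight cases of ten; a single barrier is another matter: its median move, 12.1 kcal/mol, is at least twice the gap's, 0.3 kcal/mol; these numbers leave aside how near the harmonic treatment comes to the truth.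

Worked on this pair: a move of 1.1 kcal/mol, beyond the allowance of 0.7 kcal/mol; and the order stands: the lower barrier is the cyanomethyl member's in electronic energy and in free energy.

How often such an estimate holds was counted on some computed cases of the class; for further cases it may hold less often.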